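`[C@H:2](c1cccc2c1cccc2)(C)[N:6]([CH3:3])[C:7](=[O:5])[c:4]1cccc[c:1]1C`

The bond C7-N6 carries the motion in this amide, drawn here as `[C@H:2](c1cccc2c1cccc2)(C)[N:6]([CH3:3])[C:7](=[O:5])[c:4]1cccc[c:1]1C`. The motion is a turn around the bond from carbon to nitrogen of a tertiary amide. On the carbonyl side, C7 holds O5 and is bonded to C4, a carbon of a benzene ring. C1, the ring neighbour of C4, bears a methyl group, which places that group beside the carbonyl unit. On the nitrogen side, N6 holds a methyl group, C3, and a methine carbon, C2. C2 is stereogenic and bears its own methyl group together with a naphthyl group, attached through the ring position beside the fusion. Start and end share one drawing, with every bond in place; they differ in how the groups lie about C7-N6, and the configuration at C2 stays as drawn throughout. Energies and structures rest on the neural network potential OrbMol v2.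

The drawing leaves several matters open. Which substituent on N6 faces O5 at each end of the motion? How do C3 and C2 stand relative to the carbonyl plane on the way over? Does C7-N6 stretch at the top, and does N6 keep its neighbours in a plane? Does the benzene ring hold its position about its bond to C7, or does it turn as well? What does the passage cost, and does either end lie below the other?

At the start C3 stands on the side of O5, and at the end C2 does. At the start the torsion angle O5-C7-N6-C3 is about 0°, at the transition state 76°, at the end about 160°. The torsion angle O5-C7-N6-C2 goes from about -155° at the start to -56° at the saddle point and to about -5° at the end. At the saddle point C3 and C2 straddle the carbonyl plane and lean toward O5.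

The central bond and its nitrogen come next. At the start C7-N6 is 1.37 Å, at the transition state 1.44 Å, at the end 1.37 Å. The total of the bond angles around N6 reads about 340° in the transition structure, against 356° at the start and 358° at the end.

The carbonyl carbon has its other bonds to report. C7-O5 moves from 1.22 Å at the start to 1.21 Å in the transition state and to 1.22 Å at the end. C7-C4 measures 1.49 Å in the transition state, against 1.50 Å at the start and 1.50 Å at the end.

The benzene ring, with the methyl group on C1, takes part as well. A turn about C4-C7 comes with the motion. The departure from flat about C4-C7 is about 70° at the start, about 10° at the saddle point and about 55° at the end.

The energies complete the account. Gas-phase electronic energy is meant, counted from the first minimum, if nothing else is said. The passage from start to end meets an 11.2 kcal/mol barrier in electronic energy and a barrier of 11.5 kcal/mol in free energy (298 K, one atmosphere, low modes treated after Grimme). A single starting conformer lies behind the barrier. End minus start is 0.3 kcal/mol in electronic energy, too little to call one the lower. Only one of the two paths over the top was calculated. The free energy of the step at 298 K comes to -0.2 kcal/mol. OrbMol v2 was trained to match ωB97M-V in def2-TZVPD.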